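`C[N-:5][N+:9]#[C:2]C(F)(F)F.CC[C:3]#[CH:8]`

The bonds of this step change in a ring of five reacting atoms at the saddle point, N5, N9, C2, C8 and C3, and the step as drawn is `C[N-:5][N+:9]#[C:2]C(F)(F)F.CC[C:3]#[CH:8]>>CC[c:3]1[n:5](C)[n:9][c:2](C(F)(F)F)[cH:8]1`. The step drawn here, read from left to right, is a 1,3-dipolar cycloaddition of a nitrile imine to an alkyne. The left-hand molecule, `C[N-:5][N+:9]#[C:2]C(F)(F)F`, offers a chain of three reacting atoms. N5 carries a methyl group and the formal negative charge. It is joined by a single bond to N9, which carries the formal positive charge. N9 is joined by a triple bond to C2, and C2 carries the trifluoromethyl group. The right-hand molecule, `[CH:8]#[C:3]CC`, is a terminal alkyne. Its triple bond runs between C3 and C8. C8 is the end carbon and carries one hydrogen. C3 is the inner carbon and carries the ethyl group. The labels pair the ends of the chain with the two alkyne carbons: C2 goes with C8, and N5 goes with C3. C2-C8 forms as a new carbon-carbon bond, and N5-C3 forms as a new carbon-nitrogen bond. Two bonds form, and none breaks. C2-N9 drops from a triple bond to a ring bond, and C8-C3 drops from a triple bond to a ring bond as well. The formal charges on N5 and N9 are gone in the drawn product. That product, `CC[c:3]1[cH:8][c:2](C(F)(F)F)[n:9][n:5]1C`, is a pyrazole: a new ring of five atoms, closed by the two new bonds, with the ethyl group on C3, the methyl group on N5, the trifluoromethyl group on C2 and the hydrogen on C8. Both barriers count from the separated molecules, at B3LYP-D3(BJ)/def2-SVP in the gas phase, with geometries and harmonic frequencies of that level; in this class two molecules meet at the saddle point. Vibrations keep half a quantum each even at absolute zero: the zero-point energy; its change on the way to the saddle point goes into the barrier. In electronic energy 3.5 kcal/mol, with zero-point energy 3.9 kcal/mol: this reaction's correction comes to +0.4 kcal/mol. 108 reactions counted for the class: a median correction of +0.8 kcal/mol, four in five between +0.5 kcal/mol and +1.1 kcal/mol. For a further reaction of the class: its electronic barrier plus 0.8 kcal/mol, margin 0.3 kcal/mol: enough in at least four of five counted reactions. For this reaction the sum is 4.3 kcal/mol, the computed barrier 3.9 kcal/mol: a gap of 0.4 kcal/mol, outside the margin.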